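`COC(=O)C[S@:1](=[O:5])[S:3][CH:7](C)C`

The ring of atoms in which the bonds change has five members, H7, C7, S3, S1 and O5, and it lies within this reaction as drawn: `COC(=O)C[S@:1](=[O:5])[S:3][CH:7](C)C>>COC(=O)C[S:1][OH:5].C[C:7](C)=[S:3]`. The step drawn here, read from left to right, is a syn elimination of a thiosulfinate over five centres, giving a thiocarbonyl compound and a sulfenic acid.

On the left stands one molecule, `COC(=O)C[S@:1](=[O:5])[S:3][CH:7](C)C`. It is a methyl ester, and its methylene carbon carries the sulfur S1, the atom whose configuration is marked in the drawing. S1 has a double bond to the oxygen O5 and a single bond to a second sulfur, S3. S3 bridges S1 and C7. C7 is the middle carbon of an isopropyl group: it holds H7 and two methyl groups.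

On the right stand two molecules. The sulfenic acid `COC(=O)C[S:1][OH:5]` has the ester chain on S1 and a hydrogen on O5. The thiocarbonyl compound `C[C:7](C)=[S:3]` has S3 as an end atom, double-bonded to C7, which carries the two methyl groups.

One bond is new on the product side: H7-O5 forms. Two bonds are gone. H7-C7 breaks, and S3-S1 breaks, which parts the molecule in two. C7-S3 rises to a double bond, and S1-O5 drops to a single bond. H7 ends up on O5, across the ring from C7. The ester group stands one carbon away from S1, outside the ring. The configuration at S1 is marked on the left alone.

A single level serves throughout, B3LYP-D3(BJ)/def2-SVP in the gas phase, for geometries and harmonic frequencies too; throughout this class one molecule becomes two; the two reaction energies told here are taken between the separate, relaxed molecules of the two sides, as the product side's energy less the reactant side's; free energies are for ideal gases at 298.15 K, each species at 1 atm; the entropy term of a correction is minus that temperature times the change of entropy, so a loss of entropy gives it a plus sign. This step's reaction energy: 8.7 kcal/mol in electronic energy, -6.0 kcal/mol in free energy; the correction is -14.7 kcal/mol. -12.6 kcal/mol is the entropy term by itself: splitting one molecule into two trades vibration for translation and rotation; zero-point energy and thermal enthalpy make up the other -2.1 kcal/mol of the correction. Across all classes, over 8,900 computed steps in which one molecule becomes two (none larger than 27 non-hydrogen atoms), the correction has a median of -15.2 kcal/mol, and four in five lie between -17.1 kcal/mol and -13.4 kcal/mol; without a class to go by, the rule by the count of molecules gives the estimate: the electronic reaction energy less 15.2 kcal/mol, with a margin of 1.9 kcal/mol. That margin comes from the steps counted, most of which lose a small molecule, and does not hold for every class: many steps that split a molecule take off about 18 kcal/mol. Taken by itself, this class has 96 counted steps with a median correction of -14.2 kcal/mol, and -15.5 kcal/mol to -13.5 kcal/mol holds four in five; the step told here stands inside that range. On a further step of the class the estimate of the reaction energy in free energy is its electronic reaction energy less 14.2 kcal/mol, with a margin of 1.3 kcal/mol, that range's farthest reach from its median, which covers at least four in five of the counted steps; what the margin covers is the correction's spread, not the error of a reaction energy. For this step the count of molecules alone leads to -6.5 kcal/mol, the calculation to -6.0 kcal/mol: a gap of 0.5 kcal/mol, inside the count's margin of 1.9 kcal/mol. The class's rule on this step: 8.7 kcal/mol less 14.2 kcal/mol gives -5.5 kcal/mol, which lies 0.5 kcal/mol from the computed -6.0 kcal/mol, inside the class's margin of 1.3 kcal/mol; on this step neither rule is the closer.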